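Reading the groups off `CC[C:6]1=[CH:2][CH2:7][S:5](=O)(=O)[C@H:9]1C>>CC/[C:6]([CH:2]=[CH2:7])=[CH:9]/C.O=[S:5]=O`: C9 carries a methyl group and one hydrogen, and it is the stereocentre of the reactant. Its ring neighbour C6 carries an ethyl group. S5 is bonded to C9 and C7 and bears two doubly bonded oxygens. C7 is a ring methylene with two hydrogens, and its neighbour C2 bears one hydrogen. C2 and C6 are joined by the double bond of the reactant. Counted round, the reactant is a five-membered ring of one sulfur and four carbons. In the reaction C7-S5 and C9-S5 break in the same step, the ring opens, and S5 leaves with its two oxygens as sulfur dioxide. The remaining four-carbon chain becomes an open diene: C7-C2 rises to a double bond, which makes C7 a methylene end, C2-C6 drops to a single bond, and C6-C9 rises to a double bond. C9 is no longer a stereocentre, and the new C6-C9 double bond is drawn with a defined geometry. The numbers of 34 reactions of our own computing, each, as drawn, a cheletropic loss of sulfur dioxide from a 3-sulfolene to a diene, stand together on a card (a summary in numbers, counted over reactions of one class) of this reaction's class; these reactions all start from a 2-methyl-3-sulfolene with a group at position 3, or a 2-phenyl-3-sulfolene with a group at position 3 or 4; of each the card counts the path that forms the new stereogenic double bond in the (Z) form. Energies are electronic energies at ωB97M-V/def2-TZVP//B3LYP-D3(BJ)/def2-SVP in the gas phase; a barrier counts from the minimum at the reactant end of the path. The card's barriers have a median of 33.0 kcal/mol; eight of ten lie between 31.9 kcal/mol and 37.2 kcal/mol. On its own members, one left out at a time, the card's estimate errs by 1.5 kcal/mol on the mean and stays within two kcal/mol for 74% of them. This reaction's own estimate, made without it, is 32.9 kcal/mol. Calculated, this reaction's barrier is 38.8 kcal/mol. This reaction's barrier falls over the upper end of the span of eight of ten of the card's barriers. The estimate came out 5.9 kcal/mol too low, a miss larger than the card's mean error of 1.5 kcal/mol. The two breaking bonds go by length on the card: the shorter of each reaction with the shorter ones, the longer with the longer; at the saddle point, the shorter breaking bond (C9-S5 here): between 2.17 Å and 2.29 Å in eight of ten of the card's reactions, 2.21 Å by the card's estimate, 2.24 Å in the calculation; the longer breaking bond (C7-S5 here): between 2.36 Å and 2.52 Å in eight of ten of the card's reactions, 2.41 Å by the card's estimate, 2.46 Å in the calculation.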